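Which bonds have to be made and broken? Read them off the reaction as drawn: `COC[C:4](COC)=[O+:1][BH3-:6]>>COC[CH:4](COC)[O:1][BH2:6]`. The step drawn here, read from left to right, is a hydride shift from boron to carbon in the Lewis adduct of a borane and a carbonyl compound. You make one bond, H6-C4, and you break one, B6-H6. What stands on the left? A single molecule, the adduct, in which the ketone carbon C4 carries two methoxymethyl groups and a double bond to O1. O1 bears a formal positive charge and is bonded to B6. B6 bears a formal negative charge and three hydrogens, H6 among them. And on the right? Again you have a single molecule, this one with no formal charges. H6 passes from B6 to C4, and C4-O1 drops to a single bond. C4 now has four single bonds, to the former H6, to O1 and to the two methoxymethyl groups. O1 has two single bonds, to C4 and to B6, and B6 bears two hydrogens.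

By reaction energy is meant the difference between the reactant and the product, each at its lowest located minimum; one set of geometries, optimised at B3LYP-D3(BJ)/def2-SVP, serves both levels; electronic energies in the gas phase are used throughout. This step's reaction energy reads -35.9 kcal/mol at B3LYP-D3(BJ)/def2-SVP and -34.9 kcal/mol at B3LYP-D3(BJ)/def2-TZVP: a shift of +1.0 kcal/mol. In this class, with 253 steps counted, the shift has a median of +1.1 kcal/mol, eight of ten from +0.3 kcal/mol to +1.5 kcal/mol; this step is among those counted and lies inside that span. As to a further step of the class, the reaction energy at B3LYP-D3(BJ)/def2-TZVP is estimated as the one at B3LYP-D3(BJ)/def2-SVP plus 1.1 kcal/mol, with a margin of 0.8 kcal/mol, as far as that span reaches from the median; the margin tells how well the one level can stand in for the other in this class, not how accurate either is. On this step: -35.9 kcal/mol plus 1.1 kcal/mol gives -34.8 kcal/mol; the value computed at B3LYP-D3(BJ)/def2-TZVP is -34.9 kcal/mol; the two values lie 0.1 kcal/mol apart, inside the margin.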